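Which bonds have to be made and which broken when you read `C[CH:3]=[N+:7]=[N-:9].C/[N:1]=[CH:8]/CC(F)F>>C[C@@H:3]1[N:7]=[N:9][N:1](C)[C@@H:8]1CC(F)F` from left to right? The step drawn here, read from left to right, is a 1,3-dipolar cycloaddition of a diazo compound to an imine.

Let us take that bond by bond. Two new bonds form: C3-C8 and N9-N1. Does anything break? Nothing is drawn as breaking, and each partner stays in one piece in the product. What you do see is a change in two drawn double bonds: C3-N7 drops to a single bond, and C8-N1 drops to a single bond.

Now look at what carries those bonds. The diazo compound `C[CH:3]=[N+:7]=[N-:9]` offers a chain of three atoms, C3, N7 and N9. N7 has the formal positive charge and N9 the formal negative charge. What does C3 bear? A methyl group and one hydrogen. The imine `C/[N:1]=[CH:8]/CC(F)F` offers two atoms, N1 and C8. N1 bears a methyl group. C8 bears one hydrogen and a side chain: the carbon next to C8 is a methylene, and beyond it stands a difluoromethyl group. You will notice that the fluorine atoms stand on neither C8 nor that methylene carbon.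

Which end meets which? Follow the labels. C3, the carbon end of the diazo compound, joins C8, the carbon of the imine. N9, the terminal nitrogen, joins N1, the imine nitrogen. N7 forms no new bond to either imine atom.

What do you have at the end? The product `C[C@@H:3]1[N:7]=[N:9][N:1](C)[C@@H:8]1CC(F)F` has a five-membered ring made of C3, N7, N9, N1 and C8: three nitrogens in a row and two carbons. Walk round it and you meet the same groups again. C3 keeps its methyl group and its hydrogen, N1 keeps its methyl group, and C8 keeps its hydrogen and its side chain. N7-N9 is drawn as a double bond in the ring, and the formal charges on N7 and N9 are gone. C3 and C8 are neighbours in the ring, and each is drawn as a stereocentre.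

Energies are electronic, at B3LYP-D3(BJ)/def2-SVP in the gas phase, counted from the complex of the two partners; how far a bond has come means the share made of its change in Wiberg bond order between the path's two ends. 18.5 kcal/mol is the barrier, -19.1 kcal/mol the reaction energy. The saddle point in numbers: C3-C8 2.06 Å (bond order 0.46) and N9-N1 2.24 Å (bond order 0.30). At the saddle point the two forming bonds have come 37% of their way on the mean; its class, 66 steps computed alike, has a median of 37%, with eight of ten from 33% to 41%: this step lies inside that span. These steps split at their median reaction energy, -14.9 kcal/mol: the more downhill half has its saddle points at a median of 35%, the other half at 40%: in this class the bonds have come less far at the saddle points of the more downhill steps; this step is of the more downhill half. Beside two other classes computed alike, from the most downhill on, each with its median reaction energy and the median of how far the bonds have come at its saddle points: 104 steps of the kind a 1,5-electrocyclisation of a C-vinyl azomethine ylide: -41.0 kcal/mol, 31%; this step's own class, 66 steps: -14.9 kcal/mol, 37%; 51 steps of the kind a ring opening of an aziridine to an azomethine ylide: -1.2 kcal/mol, 58%. Of every 100 steps of this step's class 62 have the bond in C3-C8's place further along at the saddle point, 0 the one in N9-N1's place, and in 38 the two are level or no call can be made; in this step C3-C8 is the further along. On a next step of this step's class allow for 4 points to either side of the class's median: eight of ten or more of its steps lie within that; less far the more downhill that next step is. At the more reliable ωB97M-V/def2-TZVP the median reaction energy for the ring opening of an aziridine to an azomethine ylide would be about +7 kcal/mol in place of -1.2 kcal/mol, so over half of the steps counted for it are uphill, not downhill.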